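Which bonds have to be made and broken in `O=[N+]([O-])c1cccc([C:8]2=[C:7](Cl)[C@H:6]3CC[C@@H:2]2[C:1]3=[O:5])c1>>[O+:5]#[C-:1].O=[N+]([O-])c1cccc([C:8]2=[CH:2]CC[CH:6]=[C:7]2Cl)c1`? C6-C1 and C2-C1 break, and no bond is drawn as forming between atoms that were apart. The other changes are changes of order. C6-C7 rises to a double bond, and C8-C2 rises to a double bond. C7-C8 drops to a single bond, and C1-O5 rises to the triple bond of carbon monoxide.

What is left of the skeleton once C1 and O5 have gone? In the reactant, C1 is a carbonyl bridge that joins C2 and C6. Beneath the labels lies a six-membered ring of C2, C8, C7, C6 and two methylene carbons. C7 bears the chlorine, and C8 bears the nitrophenyl ring. That six-membered ring remains in the product, now with two double bonds joined through C7-C8. The step drawn here, read from left to right, is a cheletropic loss of carbon monoxide from a cyclic ketone to a diene.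

Where does the calculation stand? The saddle point and the minima on both sides were optimised at B3LYP-D3(BJ)/def2-SVP, and each other level here is a single point on those geometries. Two questions are open: how high is the saddle point, and how far does the number differ from level to level?

Barriers are counted from the reactant at its lowest located minimum; unless something else is named they are given in electronic energy, in the gas phase, at B3LYP-D3(BJ)/def2-SVP. For the height, the geometry's own level has a barrier of 36.5 kcal/mol in electronic energy above the reactant at its lowest located minimum at B3LYP-D3(BJ)/def2-SVP in the gas phase. What separates the ketone from the diene and carbon monoxide? The calculation arrives at a reaction energy in electronic energy between the separate, relaxed molecules of the two sides at B3LYP-D3(BJ)/def2-SVP in the gas phase that comes to 13.3 kcal/mol.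

What happens when the basis set is changed and the name of the functional stays? Single points on the same structures give a barrier of 34.8 kcal/mol in electronic energy above the reactant at its lowest located minimum at B3LYP-D3(BJ)/6-31G(d)//B3LYP-D3(BJ)/def2-SVP in the gas phase. For the two sides, the computed value is a reaction energy in electronic energy between the separate, relaxed molecules of the two sides at B3LYP-D3(BJ)/6-31G(d)//B3LYP-D3(BJ)/def2-SVP in the gas phase that comes to 13.1 kcal/mol. How far is this barrier from that of the geometry's own level? In electronic energy in the gas phase, the change from B3LYP-D3(BJ)/def2-SVP to B3LYP-D3(BJ)/6-31G(d)//B3LYP-D3(BJ)/def2-SVP lowers the barrier, counted from the reactant at its lowest located minimum, by 1.7 kcal/mol.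

What happens when the basis set stays and the functional is another one? A single point on the saddle point yields a barrier of 43.2 kcal/mol in electronic energy above the reactant at its lowest located minimum at PBE0-D3(BJ)/def2-SVP//B3LYP-D3(BJ)/def2-SVP in the gas phase. The two sides of the step are separated by a reaction energy in electronic energy between the separate, relaxed molecules of the two sides at PBE0-D3(BJ)/def2-SVP//B3LYP-D3(BJ)/def2-SVP in the gas phase that comes to 23.9 kcal/mol. And the distance from the geometry's own level? In electronic energy in the gas phase, the change from B3LYP-D3(BJ)/def2-SVP to PBE0-D3(BJ)/def2-SVP//B3LYP-D3(BJ)/def2-SVP raises the barrier, counted from the reactant at its lowest located minimum, by 6.8 kcal/mol.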